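`O=[C:9]1[O:4][C@@H:11]2[CH:8]=[CH:10][C@@:3]1(C(F)(F)F)[C:7](CO)=[CH:1]2>>O=[C:9]=[O:4].OC[c:7]1[c:3](C(F)(F)F)[cH:10][cH:8][cH:11][cH:1]1`

`O=[C:9]1[O:4][C@@H:11]2[CH:8]=[CH:10][C@@:3]1(F)[C:7](CO)=[CH:1]2>>O=[C:9]=[O:4].OC[c:7]1[c:3](F)[cH:10][cH:8][cH:11][cH:1]1`

Read from left to right, both reactions drawn here are of one class: each is a retro-Diels-Alder loss of carbon dioxide from the bicyclic adduct of a 2-pyrone and an alkyne.

The two structures differ at a single position: C3 carries a trifluoromethyl group in the trifluoromethyl member and a fluorine atom in the fluoro member. Each reactant is a bicyclic lactone with C3 and C11 as its bridgeheads. Three bridges of two atoms join these bridgeheads: C9 and O4, which belong to the lactone; C10 and C8, drawn with a double bond between them; and C7 and C1, also drawn with a double bond between them. C9 is the carbonyl carbon, bonded to C3 and to O4, and O4 is bonded to C11 at the other bridgehead. C7 is bonded to C3 and carries a hydroxymethyl group.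

In both members two bonds break, C3-C9 and C11-O4, and no new bond joins atoms that were apart. The varied group stands directly on C3, an atom at one of the two breaking bonds, and it stays on C3 in the product.

The products are carbon dioxide, made up of C9, O4 and the carbonyl oxygen, and a benzyl alcohol whose benzene ring consists of C3, C10, C8, C11, C1 and C7. In that ring the varied group on C3 and the hydroxymethyl group on C7 stand on neighbouring carbons.

Which barrier is the lower is said only for gaps over 1.0 kcal/mol; the geometries come from B3LYP-D3(BJ)/def2-SVP for both levels; electronic energy and the gas phase apply to every barrier here; both members' barriers are counted from the reactant at its lowest located minimum.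

At B3LYP-D3(BJ)/def2-SVP, the trifluoromethyl member has a barrier of 14.1 kcal/mol and the fluoro member one of 12.5 kcal/mol: the fluoro member has the lower barrier, by 1.6 kcal/mol.

For the trifluoromethyl member the barrier at B3LYP-D3(BJ)/def2-TZVP is 12.5 kcal/mol, for the fluoro member it is 11.7 kcal/mol; the gap, 0.8 kcal/mol, is too close to call.

Between B3LYP-D3(BJ)/def2-SVP and B3LYP-D3(BJ)/def2-TZVP the two barriers move by -1.6 kcal/mol (the trifluoromethyl member) and -0.8 kcal/mol (the fluoro member); the fluoro member's barrier less the trifluoromethyl member's makes a gap of -1.6 kcal/mol before the change and of -0.8 kcal/mol after, a move of 0.8 kcal/mol.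

Taking the counted pairs of the class together, 329 pairs of 247 reactions, the sizes of the moves have these medians: 1.6 kcal/mol for a barrier, 0.2 kcal/mol for a gap; for eight of ten gaps the move is 0.3 kcal/mol or less; where the gap is called at B3LYP-D3(BJ)/def2-SVP, in 129 pairs, the order holds at B3LYP-D3(BJ)/def2-TZVP in 111, turns in none and is too close to call in 18; this pair is among those counted.

If a further pair of this class is in question, carry the gap over from B3LYP-D3(BJ)/def2-SVP to B3LYP-D3(BJ)/def2-TZVP unchanged and allow 0.3 kcal/mol, which covers eight cases of ten; against a gap's 0.2 kcal/mol, a barrier's own median move is 1.6 kcal/mol: twice as much or more; none of these numbers says how accurate either level is.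

This pair's own move of the gap, 0.8 kcal/mol, lies beyond the 0.3 kcal/mol that covers eight cases of ten; and the order that is called at B3LYP-D3(BJ)/def2-SVP cannot be called at B3LYP-D3(BJ)/def2-TZVP.

How often such an estimate holds was counted on some computed cases of the class; for further cases it may hold less often.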